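`CC(C)(C)[N+:7](=[CH2:5])[O-:1].C1CC1[C:2]#[CH:8]`

Every member of this series starts from the same nitrone, `CC(C)(C)[N+:7](=[CH2:5])[O-:1]`, in which a tert-butyl group sits on the positively charged nitrogen N7, the methylene carbon C5 carries two hydrogens, and O1 bears the negative charge. Its partner is a terminal alkyne whose internal carbon C2 carries the group that varies, while the terminal carbon C8 carries one hydrogen: `C#CC1CC1` with a cyclopropyl group, `C#CCOC` with a methoxymethyl group, `C#Cc1cccs1` with a 2-thienyl group and `C#CCC` with an ethyl group. The reaction as drawn for the cyclopropyl member is `CC(C)(C)[N+:7](=[CH2:5])[O-:1].C1CC1[C:2]#[CH:8]>>CC(C)(C)[N:7]1[CH2:5][C:2](C2CC2)=[CH:8][O:1]1`. In all four, two bonds form: C5-C2 and O1-C8. C5-N7 drops to a single bond, and C2-C8 drops to a double bond. The reacting atoms O1, N7, C5, C2 and C8 form a ring of five atoms at the transition state. The varied group therefore sits directly on a reacting atom. In the product, C2 is joined to C5 and C5 to N7, so the varied group and the tert-butyl group stand on ring atoms with one atom, C5, between them.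

The four groups fall into two pairs as drawn. The cyclopropyl group and the 2-thienyl group are rings, one of three carbons and the other of four carbons and one sulfur. The 2-thienyl group joins the alkyne through a ring carbon next to the sulfur. The ethyl group and the methoxymethyl group are open chains, and each reaches C2 through a methylene carbon. In the methoxymethyl group an oxygen stands on that methylene carbon.

From these structures alone, the forecaster reasoned that two things would set the barrier. One should be how well the group could lower the empty orbital of the alkyne and spread the character that would develop across the triple bond. The other should be how much room the group would occupy next to the forming carbon-carbon bond. The forecaster expected that the 2-thienyl member would have the lowest barrier, since a flat conjugating ring should lower the empty orbital and should delocalise the developing character at C2 and C8. The forecaster judged that the methoxymethyl member would come second, since its oxygen should pull electron density out of the triple bond. It reasoned that the cyclopropyl member would come third, since conjugation through its ring bonds should partly offset its size and its electron donation. The forecaster expected that the ethyl member would have the highest barrier, since its group should offer no conjugation and should donate electron density that would raise the empty orbital.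

In the numbers that follow, unless something else is named, barriers are counted from the separated molecules and given in electronic energy, in the gas phase, at ωB97M-V/def2-TZVP//B3LYP-D3(BJ)/def2-SVP. On the barriers themselves, the blind forecast that the barriers would rise in the order the 2-thienyl member, the methoxymethyl member, the cyclopropyl member and the ethyl member holds as far as the calculation tells them apart: in rising order of the barrier in electronic energy above the separated molecules at ωB97M-V/def2-TZVP//B3LYP-D3(BJ)/def2-SVP in the gas phase: the methoxymethyl member, 12.2 kcal/mol, and the 2-thienyl member, 12.8 kcal/mol, about the same; the cyclopropyl member, 15.1 kcal/mol, and the ethyl member, 15.3 kcal/mol, about the same. Across the series the calculation gives a range of 3.1 kcal/mol between the lowest and the highest value of the barrier in electronic energy above the separated molecules at ωB97M-V/def2-TZVP//B3LYP-D3(BJ)/def2-SVP in the gas phase in the series.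

The transition state itself comes next. The bond orders are of Wiberg's kind, in the IAO basis, at B3LYP-D3(BJ)/def2-SVP. The transition state is early in all four members. Two distances can be read there, the one between C5 and C2 and the one between O1 and C8. In rising order of the length of C5-C2 at the transition state: the ethyl member, 2.15 Å, and the methoxymethyl member, 2.15 Å, and the cyclopropyl member, 2.17 Å, about the same; the 2-thienyl member, 2.25 Å. In rising order of the length of O1-C8 at the transition state: the 2-thienyl member, 2.01 Å; the cyclopropyl member, 2.09 Å, and the methoxymethyl member, 2.10 Å, and the ethyl member, 2.11 Å, about the same.

The bond orders start with the 2-thienyl member. C5-C2 stands at 32% of its change in bond order at the transition state of the 2-thienyl member, and O1-C8 stands at 33% of its change in bond order. At the transition state of the 2-thienyl member, O1-C8 and C5-C2 are about equally far along. The methoxymethyl member carries an open chain on C2. C5-C2 stands at 35% of its change in bond order at the transition state of the methoxymethyl member, and O1-C8 stands at 31% of its change in bond order. C5-C2 and O1-C8 are about equally far along at the transition state of the methoxymethyl member. The bond orders of the remaining two members stand beside these. C5-C2 stands at 35% of its change in bond order at the transition state of the cyclopropyl member, and O1-C8 stands at 30% of its change in bond order. C5-C2 stands at 36% of its change in bond order at the transition state of the ethyl member, and O1-C8 stands at 29% of its change in bond order.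

One further quantity remains to be set beside the barriers, the energy of the whole reaction. In rising order of the reaction energy in electronic energy between the separate, relaxed molecules of the two sides at ωB97M-V/def2-TZVP//B3LYP-D3(BJ)/def2-SVP in the gas phase: the methoxymethyl member, -51.3 kcal/mol; the 2-thienyl member, -50.1 kcal/mol; the cyclopropyl member, -48.0 kcal/mol, and the ethyl member, -47.6 kcal/mol, about the same. Does the reaction energy go along with the barrier here? Among the four members, in every pair that differs in both, the lower barrier in electronic energy above the separated molecules at ωB97M-V/def2-TZVP//B3LYP-D3(BJ)/def2-SVP in the gas phase goes with the lower reaction energy between the separate, relaxed molecules of the two sides.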